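A: Read the reactant `C[C@@H:6]1[O:8][CH2:5][C@H:9](C)[CH2:2]1` as drawn. It is a saturated ring of five atoms holding one oxygen, O8. O8 is bonded to C6 and to C5. C6 carries a methyl group, C9 carries the other methyl group, and C2 is the methylene group that joins C6 and C9. C5 sits between O8 and C9 and holds H5.

B: And the product side?

A: An aldehyde, `C[CH2:9][CH:5]=[O:8]`, and an alkene, `C[CH:6]=[CH2:2]`. Two ring bonds go: O8-C6 breaks and C9-C2 breaks. H5 changes its carbon: C5-H5 breaks and C9-H5 forms. C5-O8 rises to a double bond, and C6-C2 rises to a double bond.

B: Which atoms make up the reacting array?

A: O8, C6, C2, C9, H5 and C5, a ring of six atoms at the transition state.

B: What would one expect from the structures alone?

A: The forecaster reasoned that two single bonds should be stretched a good deal before the new double bonds and the new bond to H5 could pay anything back. It expected a costly step for that reason. The forecaster thought that the two methyl groups would ease the cost only slightly.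

B: And between the two ring bonds?

A: The forecaster argued that C9 could accept H5 only once its bond to C2 was largely gone. It reasoned that oxygen would keep its bond to C6 tighter while the carbonyl group began to form. So it expected the carbon-carbon bond to be the more stretched and the further along of the two.

B: How long are the four bonds at the saddle point?

A: The calculation gives 1.61 Å for C9-H5 and 1.21 Å for C5-H5 and 2.33 Å for O8-C6 and 2.26 Å for C9-C2 at the transition state. For the ring bonds in the reactant it gives O8-C6 measuring 1.43 Å in the reactant as the data set optimised it and C9-C2 measuring 1.53 Å.

B: Then the two ring-bond lengths of the forecast.

A: For the carbon-oxygen bond, the blind forecast of 1.98 Å for O8-C6 at the transition state came out 0.35 Å too short. For the carbon-carbon bond, the forecast of 2.25 Å for C9-C2 came out 0.01 Å too short, which counts as a hit.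

B: How far has each bond come? Say what your measure is.

A: Here charges are IAO charges and bond orders are Wiberg bond orders in the IAO basis, at B3LYP-D3(BJ)/def2-SVP on the data set's geometries. For the ring bonds, O8-C6 has made 77% of its change in bond order at the transition state, and C9-C2 has made 68% of its change in bond order. For the bonds to hydrogen, C9-H5 has made 25% of its change in bond order, and C5-H5 has made 35% of its change in bond order.

B: How do ring bonds and hydrogen transfer compare?

A: By the calculation, O8-C6 is further along than C9-H5 at the transition state, and C9-C2 is further along than C5-H5 at the transition state. On the two ring bonds against each other: the blind forecast that C9-C2 would be further along than O8-C6 at the transition state has the numbers leaning against it: they put O8-C6 ahead in both stretch and change in bond order, though not by enough on every measure for a firm call.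

B: Where does the saddle point stand overall?

A: In the calculation the four forming and breaking bonds have made 51% of their change in bond order on average at the transition state, and the transition state is central.

B: Where does oxygen's charge stand?

A: The calculation gives O8 with a charge of -0.42 e in the reactant as the data set optimised it and O8 with a charge of -0.55 e at the transition state.

B: Now the energies. State the convention.

A: From here on, what follows is electronic energy at ωB97X-D3/def2-TZVP in the gas phase wherever nothing else is named, with each barrier counted from the reactant as the data set optimised it. The energies at ωB97X-D3/def2-TZVP are those of the data set of Grambow, Pattanaik and Green; the set checked that the motion of the imaginary mode fits the bonds that change and reports no path followed down from the saddle point; bond orders, charges and any energy named at B3LYP-D3(BJ)/def2-SVP are ours, on the data set's geometries.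

B: How high is the barrier?

A: The calculation gives a 94.8 kcal/mol barrier in electronic energy at ωB97X-D3/def2-TZVP in the gas phase (above the reactant as the data set optimised it). On the height of the barrier: the blind forecast of 73.0 kcal/mol for the barrier in electronic energy at ωB97X-D3/def2-TZVP in the gas phase (above the reactant as the data set optimised it) came out 21.8 kcal/mol too low.

B: And the two sides against each other?

A: The calculation gives a reaction energy of 22.8 kcal/mol in electronic energy at ωB97X-D3/def2-TZVP in the gas phase (between the two sides as the data set optimised them).

B: The way back?

A: For that direction the calculation gives a reverse barrier of 72.0 kcal/mol in electronic energy at ωB97X-D3/def2-TZVP in the gas phase (above the products as the data set optimised them together, as one complex).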